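`C[CH2:6][OH:7].C[C:1](CC1CCC1)=[O:8]>>C[CH:6]=[O:7].C[C@H:1](CC1CCC1)[OH:8]`

`C[CH2:6][OH:7].COC(=O)OC[C:1](C)=[O:8]>>C[CH:6]=[O:7].COC(=O)OC[C@H:1](C)[OH:8]`

The two reactions drawn here belong to one class: read from left to right, each is an uncatalysed transfer of two hydrogens from an alcohol to a carbonyl group.

One swap separates the two structures: the cyclobutyl member carries a cyclobutyl ring where the methoxycarbonyloxy member carries a methoxycarbonyloxy group. Everything else in the drawings is shared. The alcohol in both is ethanol: C6 holds a methyl group, H6 and O7, and O7 holds H7. The carbonyl partner in both is a methyl ketone: C1 is double-bonded to O8 and holds a methyl group on one side and a methylene group on the other. The changed group is attached to that methylene carbon, which is the neighbour of C1. It therefore sits on no atom that gains or loses a bond, but next to one. The cyclobutyl ring has four carbons, and one of them is bonded to the methylene. In the methoxycarbonyloxy group, an oxygen is bonded to the methylene and leads to a carbonyl carbon bearing a methoxy group. In both reactions H6-C1 forms, H7-O8 forms, H6-C6 breaks and O7-H7 breaks. C6-O7 rises to a double bond and C1-O8 drops to a single bond. Ethanol ends as acetaldehyde, and each ketone ends as a secondary alcohol that still carries its own group.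

Either member's barrier starts from the separated molecules; the barriers are given at B3LYP-D3(BJ)/def2-SVP, in the gas phase, all of them; one set of geometries, from B3LYP-D3(BJ)/def2-SVP, serves both kinds of energy, and the harmonic frequencies come from there too; two barriers that lie 1.0 kcal/mol or less apart count as too close to call; 298.15 K and 1 atm, ideal gas, are the conditions of the free energies; two freely moving molecules have become one body at the saddle point, which trades translation and rotation for vibration, and the free energy counts this trade where the electronic energy does not.

In electronic energy the calculation gives 22.2 kcal/mol for the cyclobutyl member and 20.1 kcal/mol for the methoxycarbonyloxy member: the methoxycarbonyloxy member has the lower barrier, by 2.1 kcal/mol.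

The cyclobutyl member's barrier stands at 32.0 kcal/mol and the methoxycarbonyloxy member's at 29.7 kcal/mol in free energy, a gap of 2.3 kcal/mol with the methoxycarbonyloxy member as the lower.

The change from electronic energy to free energy moves the cyclobutyl member's barrier by +9.8 kcal/mol and the methoxycarbonyloxy member's by +9.6 kcal/mol; the gap, the methoxycarbonyloxy member's barrier less the cyclobutyl member's, goes from -2.1 kcal/mol to -2.3 kcal/mol: a move of 0.2 kcal/mol.

Among 250 counted pairs that 226 reactions of the class form, the median size of a barrier's move is 9.8 kcal/mol, that of a gap's move 0.5 kcal/mol; 0.9 kcal/mol or less is the move of eight gaps in ten; of the 136 pairs whose gap is called in electronic energy, the order in free energy is the same in 110, the reverse in none and too close to call in 26; the count takes in this pair too.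

With a further pair of the class in view, the estimate of the gap in free energy is the gap in electronic energy, to within 0.9 kcal/mol in eight cases of ten; the barriers themselves move at least twice as far: 9.8 kcal/mol in the median against 0.5 kcal/mol; these numbers leave aside how near the harmonic treatment comes to the truth.

This pair's gap moves by 0.2 kcal/mol, within the allowance of 0.9 kcal/mol; the order of the two holds, with the methoxycarbonyloxy member the lower in electronic energy as in free energy.

How often such an estimate holds was counted on some computed cases of the class; for further cases it may hold less often.

With the geometries unchanged, a better level, ωB97M-V/def2-TZVP, gives electronic barriers of 30.8 kcal/mol for the cyclobutyl member and 28.9 kcal/mol for the methoxycarbonyloxy member.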